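Question: for the step `C#[C:1]/[C:8](N)=[N:2]\[C:9](C)=O>>C#[C:1][C:9](C)=O.N[C:8]#[N:2]`, how high is the barrier, how long are the changing bonds at the transition state, and where does that transition state lie along the path?

Answer: The forecaster pictured a single fragmentation in which the acetyl group moves from N2 to C1 as the amidine collapses. As drawn, C1 is the inner alkyne carbon and is bonded to C8, which also bears the amino group and the double bond to N2. N2 is in turn bonded to the carbonyl carbon C9, which carries the methyl group. C9-C1 forms, while C8-C1 and C9-N2 break, and the products are `C#CC(C)=O` and `N#CN`.

The forecaster reasoned that the bonds would change at once around a ring of the four atoms C1, C8, N2 and C9. The forecaster argued that orbital alignment in this ring would be poor, and it expected that cost to govern the barrier. The forecaster reasoned that the amino group on C8 would feed the carbon-nitrogen double bond and ease the loss of C1. The forecaster also reasoned that the carbonyl would make C9 electrophilic and that C1 could attack it. From these structures one would expect the transition state to sit midway. The forecaster pictured C9-C1 as well formed but long, and it expected C9-N2 to be clearly stretched with C8-C1 lengthening in step. The forecaster concluded that bond making and breaking should be comparably advanced, and it judged the transition state central.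

The energy comes first. The level is ωB97M-V/def2-TZVP//B3LYP-D3(BJ)/def2-SVP in the gas phase and the energies are given in electronic energy, unless something else is named; a barrier is counted from the minimum at the reactant end of the path. On the geometries optimised at B3LYP-D3(BJ)/def2-SVP, the saddle point's and those of the minima on both sides, the barrier in electronic energy above the minimum at the reactant end of the path in the gas phase comes to 85.6 kcal/mol at B3LYP-D3(BJ)/def2-SVP, 86.9 kcal/mol at M06-2X/def2-TZVP and 87.1 kcal/mol at ωB97M-V/def2-TZVP. The blind forecast of 42.0 kcal/mol for the barrier in electronic energy above the minimum at the reactant end of the path at ωB97M-V/def2-TZVP//B3LYP-D3(BJ)/def2-SVP in the gas phase came out 45.1 kcal/mol too low. The step as a whole comes with an 18.3 kcal/mol reaction energy in electronic energy between the minima at the two ends of the path at ωB97M-V/def2-TZVP//B3LYP-D3(BJ)/def2-SVP in the gas phase. The calculation locates a single imaginary frequency of 846i cm-1, and the path runs in one stage.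

The geometry is next. For the new bond, the optimised structures show a C9-C1 distance of 1.46 Å at the product end of the path and a C9-C1 distance of 1.74 Å at the transition state. The forecast of 2.05 Å for C9-C1 came out 0.31 Å too long. The bond from nitrogen to the carbonyl carbon has a C9-N2 distance of 1.40 Å at the reactant end of the path and a C9-N2 distance of 1.90 Å at the transition state. The forecast of 1.75 Å for C9-N2 came out 0.15 Å too short, which counts as a hit. The remaining breaking bond has a C8-C1 distance of 1.45 Å at the reactant end of the path and a C8-C1 distance of 1.77 Å at the transition state. C9-C1 at the transition state, 1.74 Å, and C8-C1, 1.77 Å, are about the same.

Bond orders and charges follow. The bond orders are of Wiberg's kind, in the IAO basis and the charges are IAO charges, at B3LYP-D3(BJ)/def2-SVP. The computed structure has a bond order of 0.58 for C9-C1 at the transition state, a bond order of 0.54 for C8-C1 and a bond order of 0.42 for C9-N2. The bond between C8 and N2 carries a bond order of 2.08 for C8-N2. The bond order of C9-N2 at the transition state, 0.42, is smaller than that of C8-C1, 0.54. Among the charges, the calculation has C1 with a charge of -0.06 e at the reactant end of the path and C1 with a charge of -0.14 e at the transition state.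

What remains is the position of the saddle point along the path. C9-C1 stands at 56% of its change in bond order, C8-C1 stands at 49% of its change in bond order, and C9-N2 stands at 62% of its change in bond order. The three forming and breaking bonds have made 56% of their change in bond order on average, and the calculation assigns a synchronicity of 0.94 at the transition state. Along the path C9-N2 and C9-C1 change together. The blind forecast that the transition state would be central holds: the transition state is central.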